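The ring of five reacting atoms at the saddle point is what I look at, and I read it off the step `CC[CH:5]=[N+:9]=[N-:7].c1coc(C[C:1]#[CH:6])n1>>CC[C@@H:5]1[N:9]=[N:7][CH:6]=[C:1]1Cc1ncco1`: C5, N9, N7, C6, C1.

The step drawn here, read from left to right, is a 1,3-dipolar cycloaddition of a diazo compound to an alkyne.

Now I go through the structures. C5 is the diazo carbon. It carries the ethyl group and one hydrogen. N9 is the central nitrogen and N7 the terminal one. On the other partner C6 is the terminal alkyne carbon. C1 carries the methylene group that links to the oxazole ring. Two bonds must form: C5-C1 and N7-C6. C5-N9 drops to a single bond. C1-C6 drops to a double bond. The ethyl group stays on C5 and the methylene group stays on C1.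

That settles the connectivity. Now the energy. The saddle point and the minima on both sides were optimised at B3LYP-D3(BJ)/def2-SVP. The levels M06-2X/6-311+G(d,p) and ωB97X-D/def2-SVP are single points on those geometries. So I have three levels to go through. How high is the barrier at each? How far does each single point stand from the geometry's own level?

What follows is electronic energy at B3LYP-D3(BJ)/def2-SVP in the gas phase wherever nothing else is named, with each barrier counted from the separated molecules.

I begin with the geometry's own level, which has an 8.3 kcal/mol barrier above the separated molecules, in electronic energy at B3LYP-D3(BJ)/def2-SVP in the gas phase. The first single point brings an 11.6 kcal/mol barrier above the separated molecules, in electronic energy at M06-2X/6-311+G(d,p)//B3LYP-D3(BJ)/def2-SVP in the gas phase. The second single point brings an 11.1 kcal/mol barrier above the separated molecules, in electronic energy at ωB97X-D/def2-SVP//B3LYP-D3(BJ)/def2-SVP in the gas phase.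

What about the two ends of the step? I write down a -59.4 kcal/mol reaction energy between the separate, relaxed molecules of the two sides, in electronic energy at B3LYP-D3(BJ)/def2-SVP in the gas phase. Beside it goes a -58.8 kcal/mol reaction energy between the separate, relaxed molecules of the two sides, in electronic energy at M06-2X/6-311+G(d,p)//B3LYP-D3(BJ)/def2-SVP in the gas phase. The third entry for the step is a -65.6 kcal/mol reaction energy between the separate, relaxed molecules of the two sides, in electronic energy at ωB97X-D/def2-SVP//B3LYP-D3(BJ)/def2-SVP in the gas phase.

Back to the barrier, and now to the gaps, in the same order of levels. In electronic energy in the gas phase, the change from B3LYP-D3(BJ)/def2-SVP to M06-2X/6-311+G(d,p)//B3LYP-D3(BJ)/def2-SVP raises the barrier, counted from the separated molecules, by 3.3 kcal/mol. The remaining single point comes next: in electronic energy in the gas phase, the change from B3LYP-D3(BJ)/def2-SVP to ωB97X-D/def2-SVP//B3LYP-D3(BJ)/def2-SVP raises the barrier, counted from the separated molecules, by 2.8 kcal/mol.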